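`C[C:7](C)=[N+:1]=[N-:2].COC[CH:3]=[C:6](C)C>>COC[C@H:3]1[N:2]=[N:1][C:7](C)(C)[C:6]1(C)C`

`C[C:7](C)=[N+:1]=[N-:2].CCO[CH:3]=[C:6](C)C>>CCO[C@@H:3]1[N:2]=[N:1][C:7](C)(C)[C:6]1(C)C`

Each of the two reactions drawn here, read from left to right, is a 1,3-dipolar cycloaddition of a diazo compound to an alkene.

Same in both: the diazo partner is one and the same molecule, with C7 bearing two methyl groups and double-bonded to N1, and N2 at the end of the chain. N1 carries the formal plus charge, N2 the formal minus. In each alkene, C6 bears two methyl groups, and C3 carries one hydrogen and the group that varies. Two bonds form, C7-C6 and N2-C3. Nothing is cut outright: C6-C3 drops to a single bond and C7-N1 drops to a single bond, while N1 and N2 are drawn double-bonded on both sides and the formal charges are gone in the product. The changed group sits on C3, an atom that gains a bond. In the methoxymethyl member a methylene carbon stands between C3 and the oxygen, which carries a methyl group. In the ethoxy member the oxygen is bonded straight to C3 and carries an ethyl group. Each product is a five-membered ring of C3, N2, N1, C7 and C6, with two methyl groups on each of C7 and C6 and the varied group on C3, now a stereocentre.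

A barrier means, for both members, the height above the separated molecules; all barriers here are electronic energies from one level, B3LYP-D3(BJ)/def2-SVP; at 1.0 kcal/mol or less a gap counts as too close to call; no structure is optimised anew in the solvent model: the geometries are the gas-phase ones. The methoxymethyl member comes to a barrier of 10.7 kcal/mol in the gas phase, the ethoxy member to one of 14.3 kcal/mol; between the two lies a gap of 3.6 kcal/mol, the methoxymethyl member being the lower. The methoxymethyl member's barrier stands at 13.2 kcal/mol and the ethoxy member's at 16.0 kcal/mol in a conductor-like polarizable continuum model of acetonitrile, a gap of 2.8 kcal/mol with the methoxymethyl member as the lower. From the gas phase to the conductor-like model of acetonitrile the methoxymethyl member's barrier moves by +2.5 kcal/mol and the ethoxy member's by +1.7 kcal/mol; the gap, the ethoxy member's barrier less the methoxymethyl member's, goes from +3.6 kcal/mol to +2.8 kcal/mol: a move of 0.8 kcal/mol. With 142 pairs of 162 reactions of this class counted, a gap moves by 0.5 kcal/mol in the median where a barrier moves by 0.8 kcal/mol (sizes alone), and by 1.1 kcal/mol or less in eight pairs of ten; where the gap is called in the gas phase, in 118 pairs, the order holds in the conductor-like model of acetonitrile in 112, turns in none and is too close to call in 6; this pair is among those counted. Turning to a further pair of the class, the gap in the conductor-like model of acetonitrile is estimated as the gap in the gas phase, plus or minus 1.1 kcal/mol in eight cases of ten; a single barrier moves further, though by less than twice as much: 0.8 kcal/mol in the median against 0.5 kcal/mol; what is counted is what the change of medium does to a pair's gap, not the error of the continuum model. For this pair the gap's move is 0.8 kcal/mol: within the 1.1 kcal/mol that covers eight cases of ten; and the order stands: the lower barrier is the methoxymethyl member's in the gas phase and in the conductor-like model of acetonitrile.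

How often such an estimate holds was counted on some computed cases of the class; for further cases it may hold less often.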